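B: In `CCC[S@@:5](=O)[O:4][CH2:8][CH:6]=[C:3](C)C>>CCC[S:5](=O)(=[O:4])[C:3](C)(C)[CH:6]=[CH2:8]`, which goes further by the saddle point, the bond being made or the bond being lost?

A: As drawn, from left to right, this step is a [2,3] rearrangement of an allyl sulfinate to an allyl sulfone.

B: Read the drawing for me. What has to change?

A: C3-S5 forms and C8-O4 breaks. Around them, C6-C8 rises to a double bond, C3-C6 drops to a single bond, and O4-S5 rises to a double bond.

B: What sits on the reacting atoms?

A: C3 carries two methyl groups, C8 is a methylene end, and S5 keeps its propyl group and its second oxygen.

B: So sulfur has to reach the carbon with the two methyl groups while O4 leaves the methylene end. How long are those two bonds at the saddle point?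

A: The reacting atoms form a ring of five atoms there: S5, O4, C8, C6 and C3. The optimised structure has 2.67 Å for C3-S5 and 2.18 Å for C8-O4 at the transition state. The two ends of the path carry C8-O4 measuring 1.44 Å at the reactant end of the path and C3-S5 measuring 1.88 Å at the product end of the path.

B: Lengths of different bonds are hard to compare. How far has each one come?

A: The charges are IAO charges and the bond orders are of Wiberg's kind, in the IAO basis, at B3LYP-D3(BJ)/def2-SVP. In those terms, C3-S5 has covered 22% of the way to its product bond order at the transition state, and C8-O4 has covered 69% of the way to its product bond order. To your opening question: at the transition state, C8-O4 is further along than C3-S5.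

B: And where does that put the saddle point between reactant and product?

A: On average the two forming and breaking bonds stand at 46% of their change in bond order at the transition state, and the transition state is central.

B: What is the motion along the path at that point?

A: The saddle point has a single imaginary frequency of 230i cm-1. Of the stretching of the two forming and breaking bonds in the imaginary mode, C8-O4 makes up 90%.

B: Which charge should I watch while the bond to C8 opens?

A: Look at O4, which carries -0.58 e on O4 at the reactant end of the path and -0.79 e on O4 at the transition state. Its neighbour S5 carries 1.22 e on S5 at the reactant end of the path and 1.37 e on S5 at the transition state.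

B: Now the energy. How high is the climb to that structure?

A: Energies are given in electronic energy at ωB97M-V/def2-TZVP//B3LYP-D3(BJ)/def2-SVP in the gas phase and a barrier is counted from the reactant at its lowest located minimum, unless something else is named. The calculation gives a barrier of 33.7 kcal/mol in electronic energy above the reactant at its lowest located minimum at ωB97M-V/def2-TZVP//B3LYP-D3(BJ)/def2-SVP in the gas phase.

B: And where does the step end?

A: It ends at the sulfone `C=CC(C)(C)S(=O)(=O)CCC`, with a reaction energy that comes to -10.7 kcal/mol in electronic energy between the reactant and the product, each at its lowest located minimum at ωB97M-V/def2-TZVP//B3LYP-D3(BJ)/def2-SVP in the gas phase.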